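`C[Si](C)(C)/[CH:8]=[CH:6]/[CH:9]=[CH2:5].N#C[C:2]#[CH:1]>>C[Si](C)(C)[C@@H:8]1[CH:6]=[CH:9][CH2:5][CH:1]=[C:2]1C#N`

`CC/[CH:8]=[CH:6]/[CH:9]=[CH2:5].N#C[C:2]#[CH:1]>>CC[C@@H:8]1[CH:6]=[CH:9][CH2:5][CH:1]=[C:2]1C#N`

The two reactions drawn here belong to one class: read from left to right, each is a Diels-Alder reaction with an alkyne as the dienophile.

What stays the same in the trimethylsilyl member and the ethyl member is the alkyne and the four-carbon frame of the diene. The alkyne is a short one: C1 carries a hydrogen and C2 carries a cyano group. The diene is an open chain, with a double bond between C5 and C9, a single bond between C9 and C6, and a double bond between C6 and C8. C5 is a bare methylene end. In both reactions two bonds form, C5-C1 and C8-C2, and no bond breaks outright. C5-C9 drops to a single bond, C6-C8 drops to a single bond, and C9-C6 rises to a double bond. C1-C2 goes from a triple bond to a double bond. The one change is the group on C8: a silicon carrying three methyl groups in the trimethylsilyl member, an ethyl group in the ethyl member. It sits directly on an atom that gains a new bond. Each product is a ring of six carbons, C8, C6, C9, C5, C1 and C2 in turn. C5 stands as a methylene between the two double bonds, and C8 is a stereocentre, drawn with one configuration.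

Gaps of 1.0 kcal/mol or less are left uncalled; both media use one set of geometries, optimised in the gas phase; either member's barrier starts from the separated molecules; all barriers here are electronic energies from one level, B3LYP-D3(BJ)/def2-SVP.

In the gas phase one finds a barrier of 11.2 kcal/mol for the trimethylsilyl member and of 10.2 kcal/mol for the ethyl member: 1.0 kcal/mol apart, and so too close to call.

In a conductor-like polarizable continuum model of acetonitrile the barrier is 11.1 kcal/mol for the trimethylsilyl member and 9.9 kcal/mol for the ethyl member: the ethyl member has the lower barrier, by 1.2 kcal/mol.

The barriers move by -0.1 kcal/mol for the trimethylsilyl member and by -0.3 kcal/mol for the ethyl member between the gas phase and the conductor-like model of acetonitrile; with its sign, as the ethyl member's barrier less the trimethylsilyl member's, the gap reads -1.0 kcal/mol and then -1.2 kcal/mol: a move of 0.2 kcal/mol.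

Among 195 counted pairs that 214 reactions of the class form, the median size of a barrier's move is 0.7 kcal/mol, that of a gap's move 0.5 kcal/mol; 0.9 kcal/mol or less is the move of eight gaps in ten; the order that is called in the gas phase, in 122 pairs, stands in the conductor-like model of acetonitrile in 108, is turned round in none and is too close to call in 14; this pair is among those counted.

Turning to a further pair of the class, what the gap is in the gas phase serves as the estimate in the conductor-like model of acetonitrile, and eight of ten stay within 0.9 kcal/mol of that; a single barrier moves further, though by less than twice as much: 0.7 kcal/mol in the median against 0.5 kcal/mol; these numbers are on the change of medium alone, not on how true the continuum model is.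

The gap of this pair moves by 0.2 kcal/mol, which lies within the 0.9 kcal/mol that covers eight cases of ten; the order of the two is too close to call in the gas phase and called in the conductor-like model of acetonitrile, with the ethyl member the lower.

How often such an estimate holds was counted on some computed cases of the class; for further cases it may hold less often.

The gas-phase barriers are better taken from ωB97M-V/def2-TZVP, which on the same geometries gives 19.4 kcal/mol for the trimethylsilyl member and 18.4 kcal/mol for the ethyl member.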